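In the nitrone `C/[N+:9]([O-:1])=[CH:8]/C#N`, N9 carries a methyl group and O1, which bears a formal negative charge, while C8, double-bonded to N9, carries one hydrogen and a cyano group. In the nitrile `COC(=O)[C:6]#[N:5]`, C6 carries a methyl ester group and is triple-bonded to N5. The product as drawn is `COC(=O)[C:6]1=[N:5][C@@H:8](C#N)[N:9](C)[O:1]1`. The step drawn here, read from left to right, is a 1,3-dipolar cycloaddition of a nitrone to a nitrile.

The two molecules become one, with a ring of five atoms running O1, N9, C8, N5, C6 and back to O1. Two bonds are new: C8-N5 joins the nitrone carbon to the nitrile nitrogen, and O1-C6 joins the nitrone oxygen to the nitrile carbon. The double bond C8-N9 drops to a single bond, and the triple bond N5-C6 drops to a double bond. The formal charges on N9 and O1 are gone, and the product is drawn with both atoms neutral. C8 is a stereocentre in the product, drawn with a defined configuration and bearing hydrogen, the cyano group, N5 and N9. C6 carries the ester group within the ring.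

One set of geometries, optimised at B3LYP-D3(BJ)/def2-SVP, serves both levels; reaction energies are differences between the separate, relaxed molecules of the two sides; the comparison is of electronic energies in the gas phase. The reaction energy of this step is -21.8 kcal/mol at B3LYP-D3(BJ)/def2-SVP, -15.8 kcal/mol at B3LYP-D3(BJ)/def2-TZVP, a shift of +6.0 kcal/mol. Among the 67 steps counted for this class, the median shift is +7.3 kcal/mol and eight of ten fall between +6.0 kcal/mol and +8.2 kcal/mol; this step is among those counted and lies at the lower end of that span. For a further step in this class, its reaction energy at B3LYP-D3(BJ)/def2-SVP plus 7.3 kcal/mol stands for the one at B3LYP-D3(BJ)/def2-TZVP, usually to within 1.3 kcal/mol (how far the span above reaches from its median); the margin is on the shift between the two levels alone, not on how accurate either level is. On this step: -21.8 kcal/mol plus 7.3 kcal/mol gives -14.5 kcal/mol; the value computed at B3LYP-D3(BJ)/def2-TZVP is -15.8 kcal/mol, a gap of 1.3 kcal/mol, inside the margin.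

How often such an estimate holds was counted on some computed cases of the class; for further cases it may hold less often.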